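Student: A paper quotes one barrier for this rearrangement; how does that number look when other levels of theory are applied to the same step?

Tutor: Let us begin with the molecule as drawn, `C=[C:4]=[C:6]([CH:5]=C)[NH2:2]`. C6 carries three things: the amino group through N2, a vinyl group through C5, and the double bond to C4. C4 is the central carbon of an allene, with a terminal methylene end on its other side. Now look at the product, `C=[C:4]([C-:6]=[NH2+:2])[CH:5]=C`. The vinyl group is no longer on C6. It sits on C4, next to the methylene end that C4 has kept. What must happen is a shift of the vinyl carbon from one neighbour to the next: C6-C5 breaks and C5-C4 forms. In the drawing, C6-C4 drops to a single bond and C6-N2 rises to a double bond, which leaves a formal negative charge on C6 and a formal positive charge on N2.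

At the saddle point the migrating carbon is in contact with both its old and its new partner, so C4, C5 and C6 make up a ring of three atoms, while the changing bond to N2 lies outside that ring.

The saddle point and the minima on both sides of it were optimised at B3LYP-D3(BJ)/def2-SVP, and the other levels are single points on those structures. Two questions are open. How high is the barrier at each level? And what does each level give for the energy of the product end relative to the reactant end?

A convention comes before any number: unless something else is named, an energy here is an electronic energy at B3LYP-D3(BJ)/def2-SVP in the gas phase, and a barrier is counted from the minimum at the reactant end of the path.

For the migration of the vinyl group, keeping the structures of the saddle point and of the minima on both sides as B3LYP-D3(BJ)/def2-SVP gave them, the barrier in electronic energy above the minimum at the reactant end of the path in the gas phase is 50.8 kcal/mol at B3LYP-D3(BJ)/def2-SVP, 50.9 kcal/mol at B3LYP/def2-SVP and 51.8 kcal/mol at M06-2X/def2-TZVP.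

Now the reaction energies. At the geometry's own level the step has a reaction energy in electronic energy between the minima at the two ends of the path at B3LYP-D3(BJ)/def2-SVP in the gas phase that comes to 15.3 kcal/mol. Next in the list stands a reaction energy in electronic energy between the minima at the two ends of the path at B3LYP/def2-SVP//B3LYP-D3(BJ)/def2-SVP in the gas phase that comes to 15.9 kcal/mol. The third level yields a reaction energy in electronic energy between the minima at the two ends of the path at M06-2X/def2-TZVP//B3LYP-D3(BJ)/def2-SVP in the gas phase that comes to 16.4 kcal/mol.

What remains is the set of shifts against the geometry's own level, in the same order. For the barrier, going from B3LYP-D3(BJ)/def2-SVP to B3LYP/def2-SVP//B3LYP-D3(BJ)/def2-SVP, in electronic energy in the gas phase, moves the barrier, counted from the minimum at the reactant end of the path, by 0.1 kcal/mol, which counts as about the same. Likewise, going from B3LYP-D3(BJ)/def2-SVP to M06-2X/def2-TZVP//B3LYP-D3(BJ)/def2-SVP, in electronic energy in the gas phase, moves the barrier, counted from the minimum at the reactant end of the path, by 1.0 kcal/mol, which counts as about the same.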